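Question: what does the step `C/[CH:2]=[CH:3]/[CH:1]=[CH:9]\[C:6](C)=[C:8]=O>>C[C@H:2]1[CH:3]=[CH:1][CH:9]=[C:6](C)[C:8]1=O` do to its bonds, and how high is its barrier?

C8-C2 forms, and a ring closes through C2, C3, C1, C9, C6 and C8, six atoms in all. C3-C2, C9-C1 and C8-C6 each drop to a single bond, and C1-C3 and C6-C9 each rise to a double bond. No bond breaks, and the carbon-oxygen double bond on C8 is drawn on both sides. The step drawn here, read from left to right, is a six-electron ring closure of a dienylketene to a cyclohexa-2,4-dienone.

Read along the open chain, C2 is double-bonded to C3, C3 is single-bonded to C1, C1 is double-bonded to C9, C9 is single-bonded to C6, and C6 is double-bonded to C8. C2 carries a methyl group and a hydrogen, C6 carries a methyl group, and C8 carries the oxygen. In the product, C2 is a saturated ring carbon and C8 is a ring carbonyl carbon between C2 and C6.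

How close have C8 and C2 come at the transition state, how far has each bond changed there, and which end of the path does it lie nearer? By bond order is meant the Wiberg bond order in the IAO basis, by charge the IAO charge, at B3LYP-D3(BJ)/def2-SVP. The optimised saddle point has C8-C2 measuring 2.24 Å at the transition state, and the ring in the product has C8-C2 measuring 1.54 Å at the product end of the path. The new bond stands at a C8-C2 bond order of 0.26 at the transition state, and C8-C2 has covered 25% of the way to its product bond order. The pair of bonds bound for double-bond character shows a C6-C9 bond order of 1.26 and a C1-C3 bond order of 1.26. The three bound for single-bond character show a C8-C6 bond order of 1.44, a C9-C1 bond order of 1.57 and a C3-C2 bond order of 1.58.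

What charges do the two ends of the new bond carry? The path opens with C8 with a charge of 0.43 e at the reactant end of the path, beside C2 with a charge of -0.12 e. The saddle point has C8 with a charge of 0.37 e at the transition state, beside C2 with a charge of -0.15 e. This is an early transition state, and the path has a single stage.

How high is the barrier, and where does the step end? The level is ωB97M-V/def2-TZVP//B3LYP-D3(BJ)/def2-SVP in the gas phase and the energies are given in electronic energy, unless something else is named; a barrier is counted from the reactant at its lowest located minimum. The calculation puts the ring closure at an 11.1 kcal/mol barrier in electronic energy above the reactant at its lowest located minimum at ωB97M-V/def2-TZVP//B3LYP-D3(BJ)/def2-SVP in the gas phase. The step ends with a reaction energy in electronic energy between the separate, relaxed molecules of the two sides at ωB97M-V/def2-TZVP//B3LYP-D3(BJ)/def2-SVP in the gas phase that comes to -29.7 kcal/mol.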